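In `FC(F)(F)c1cccc([S@H+:8][SiH2-:7])c1>>FC(F)(F)c1cccc([S:8][SiH3:7])c1` the bond to be made is Si7-H8 and the bond to be broken is S8-H8. The step drawn here, read from left to right, is a shift of a hydrogen from sulfur to silicon in the Lewis adduct of a silylene with a single thiol molecule, the second half of the insertion into the S-H bond, computed in the gas phase. The two sides hold the same atoms, with one molecule on each. The molecule on the left is a benzene ring that carries a trifluoromethyl group and, in the meta position to it, the sulfur atom S8. As drawn, S8 has three bonds, to a ring carbon, to Si7 and to H8, and it bears a formal positive charge. These three different groups make S8 a stereocentre, and the labelled structure carries a stereo mark there. Si7 bears the formal negative charge, and with its three bonds that charge corresponds to a lone pair on silicon. Two hydrogens other than the former H8 stand on Si7. The atom that holds H8 on the left and the atom that holds it on the right are directly bonded to each other. The molecule on the right is an aryl silyl sulfide with no formal charge on any atom. Its S8 has two bonds and carries no hydrogen, and it is no stereocentre. Its Si7 carries three hydrogens, the former H8 among them. For both reaction energies the reactant side's energy is taken off the product side's: a difference between the reactant and the product, each at its lowest located minimum; throughout this class one molecule becomes another; the geometries, the harmonic frequencies and the energies all come from one level, B3LYP-D3(BJ)/def2-SVP in the gas phase. For this step the calculation gives a reaction energy of -47.5 kcal/mol in electronic energy and of -46.5 kcal/mol with zero-point energy: its correction is +1.0 kcal/mol. Every vibration keeps some energy even at absolute zero, its zero-point energy, and the correction is the change of that energy; the number of molecules stays the same, so no free motion is traded for vibration: the correction comes from vibrations that have grown stiffer or softer. Across all classes, over 17,607 computed steps in which one molecule becomes another (none larger than 26 non-hydrogen atoms), the corrections have 0.0 kcal/mol as their median, and four in five of them lie from -0.9 kcal/mol to +1.9 kcal/mol; so the rule by the count of molecules reads, for a step of no known class: its electronic reaction energy unchanged, with 1.9 kcal/mol as the margin. In this one class 141 steps are counted: median correction +0.8 kcal/mol, four fifths of them between +0.7 kcal/mol and +1.0 kcal/mol; this step lies at the upper end of that range. The class's rule gives a further step's reaction energy with zero-point energy as its electronic reaction energy plus 0.8 kcal/mol, and its margin is 0.2 kcal/mol, and at least four in five of the counted corrections lie that near the median; a margin here is on the correction alone, not on the reaction energy's own accuracy. This step by the count of molecules: -47.5 kcal/mol unchanged, against -46.5 kcal/mol from the calculation, a gap of 1.0 kcal/mol, inside the count's margin of 1.9 kcal/mol. The class's rule yields -47.5 kcal/mol plus 0.8 kcal/mol, that is -46.7 kcal/mol, and leaves 0.2 kcal/mol to the computed -46.5 kcal/mol: inside the class's margin of 0.2 kcal/mol; on this step the class's rule is the closer of the two.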